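`O=c1o[cH:5][cH:4][cH:1][c:2]1Cl.[CH:3]#[CH:8]>>O=C1O[C@@H:5]2[CH:4]=[CH:1][C@@:2]1(Cl)[CH:3]=[CH:8]2`

`C[Si](C)(C)[c:2]1c(=O)o[cH:5][cH:4][cH:1]1.[CH:3]#[CH:8]>>C[Si](C)(C)[C@:2]12C(=O)O[C@H:5]([CH:4]=[CH:1]1)[CH:8]=[CH:3]2`

The two reactions shown share their class: either one, taken from left to right as drawn, is a Diels-Alder reaction of a 2-pyrone with an alkyne.

One thing is swapped between the two pyrones: the chloro member has a chlorine atom on C2, and the trimethylsilyl member has a trimethylsilyl group there, attached through its silicon. On the left-hand side of each reaction stand two separate molecules: that pyrone, a six-membered ring holding one oxygen atom and a carbonyl group, and acetylene, with its triple bond C3-C8. On the right-hand side stands one molecule, a bridged bicycle. Its bridgehead atoms C2 and C5 are linked by three bridges: C1 and C4, C3 and C8, and the ring oxygen with the carbonyl carbon.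

The bond changes are the same in both members. Two bonds form, C2-C3 and C5-C8, and these tie the acetylene carbons into the ring. No link between two atoms is gone. C1-C4 rises to a double bond, C2-C1 and C4-C5 each drop to a single bond, and C3-C8 becomes a double bond. The changed group sits directly on C2, an atom that gains a new bond, and it stays on C2 on the right-hand side, where C2 is a bridgehead.

One definition serves both members: right-hand side less left-hand side, taken between the separate, relaxed molecules of the two sides; gas phase and electronic energy are common to the four reaction energies; reaction energies are ranked with their signs, the more negative being the lower, and not ranked at 1.0 kcal/mol or less apart; reactants and products keep the structures optimised at B3LYP-D3(BJ)/def2-SVP, at whichever level their energy is computed.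

The reaction energies at B3LYP/def2-SVP are -30.1 kcal/mol (the chloro member) and -26.7 kcal/mol (the trimethylsilyl member): a difference of 3.4 kcal/mol, and the chloro member lies lower.

The chloro member's reaction energy at B3LYP-D3(BJ)/def2-SVP amounts to -36.8 kcal/mol, the trimethylsilyl member's to -34.8 kcal/mol; the difference comes to 2.0 kcal/mol, and the lower value belongs to the chloro member.

Subtracting the chloro member's reaction energy from the trimethylsilyl member's gives the energy of a formal exchange: the trimethylsilyl member's reaction forwards, the chloro member's backwards.

Putting B3LYP-D3(BJ)/def2-SVP in place of B3LYP/def2-SVP shifts the chloro member's reaction energy by -6.7 kcal/mol and the trimethylsilyl member's by -8.1 kcal/mol: the difference goes from +3.4 kcal/mol to +2.0 kcal/mol, a change of 1.4 kcal/mol.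

In this class, where 550 pairs of 320 reactions are counted, one reaction energy shifts by 8.9 kcal/mol and a pair's difference by 1.2 kcal/mol (median sizes); in eight pairs out of ten the difference changes by 2.3 kcal/mol at most; a lower member is named at B3LYP/def2-SVP in 433 pairs; at B3LYP-D3(BJ)/def2-SVP that member stays lower in 377, gives way in 4, and the call is too close in 52; the pairs counted for the class include this pair.

In the case of one more pair from this class, the difference at B3LYP/def2-SVP serves as the estimate at B3LYP-D3(BJ)/def2-SVP, to within 2.3 kcal/mol eight times out of ten; of the 433 ranked pairs the ranking survives in 377; a difference changes by 1.2 kcal/mol in the median, a reaction energy on its own shifts by 8.9 kcal/mol: at least twice as much; agreement between the two settings is counted; the accuracy of either level is a separate matter.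

This pair's own difference changes by 1.4 kcal/mol between the two settings, within the rule's 2.3 kcal/mol; the chloro member stays the lower member, at B3LYP/def2-SVP and at B3LYP-D3(BJ)/def2-SVP.

How often such an estimate holds was counted on some computed cases of the class; for further cases it may hold less often.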